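`CO[C:2]1=[C:9](OC)[CH2:5][C:3](=O)[O:8][CH2:6]1>>CO[C:2]([C:9](OC)=[CH2:5])=[CH2:6].O=[C:3]=[O:8]`

`CO[C:2]1=[C:9](F)[CH2:5][C:3](=O)[O:8][CH2:6]1>>CO[C:2]([C:9](F)=[CH2:5])=[CH2:6].O=[C:3]=[O:8]`

Each of the two reactions drawn here, read from left to right, is a retro-hetero-Diels-Alder loss of carbon dioxide from a 3,6-dihydro-2-pyranone to a diene. The two reactants differ at one position: C9 bears a methoxy group in the methoxy member and a fluorine atom in the fluoro member. Each reactant is a six-membered ring with one oxygen atom in it. Going round that ring, C2 is double-bonded to C9, C9 is joined to the methylene carbon C5, C5 to the carbonyl carbon C3, C3 to the ring oxygen O8, O8 to the methylene carbon C6, and C6 back to C2. A methoxy group stands on C2 in both members. In both reactions two ring bonds break, C5-C3 and C6-O8. C9-C2 drops to a single bond, while C5-C9, C2-C6 and O8-C3 each rise to a double bond. The varied group sits on C9, an alkene carbon that is an end of neither breaking bond; C9 stands directly next to C5, an end of C5-C3. The products are carbon dioxide, which holds C3, O8 and the carbonyl oxygen, and an open-chain diene with the carbon sequence C5, C9, C2, C6, which keeps the substituents on C2 and C9. Both kinds of energy are asked on one set of geometries, optimised at B3LYP-D3(BJ)/def2-SVP, with the harmonic frequencies from there; the level and the medium stay the same throughout: B3LYP-D3(BJ)/def2-SVP, in the gas phase; gaps of 1.0 kcal/mol or less are left uncalled; the zero of both barriers is the reactant at its lowest located minimum; the free energies are for 298.15 K, each molecule taken as an ideal gas at 1 atm. The methoxy member comes to a barrier of 32.0 kcal/mol in electronic energy, the fluoro member to one of 39.8 kcal/mol: the two lie 7.8 kcal/mol apart, and the methoxy member has the lower barrier. In free energy, the methoxy member has a barrier of 30.9 kcal/mol and the fluoro member one of 38.0 kcal/mol; the methoxy member's is the lower by 7.1 kcal/mol. Going from electronic energy to free energy, the barrier of the methoxy member moves by -1.1 kcal/mol, that of the fluoro member by -1.8 kcal/mol; the gap between the two, counted as the fluoro member's barrier less the methoxy member's, changes from +7.8 kcal/mol to +7.1 kcal/mol, by 0.7 kcal/mol. Across 387 counted pairs of 306 reactions in this class, barriers move by 2.1 kcal/mol in the median, gaps by 0.5 kcal/mol, each taken without its sign; in eight of ten pairs the gap moves by 1.1 kcal/mol at most; 267 of the pairs have a gap that is called in electronic energy: in free energy the order is kept in 242 of these, turned round in 1 and too close to call in 24; this pair is one of those counted. For a further pair of this class, take the gap in electronic energy as the estimate of the gap in free energy, usually to within 1.1 kcal/mol; the barriers themselves move at least twice as far: 2.1 kcal/mol in the median against 0.5 kcal/mol; what is counted is how the change of the kind of energy carries through a pair, not the error of the harmonic treatment. For this pair the gap's move is 0.7 kcal/mol: within the 1.1 kcal/mol of eight in ten; the order of the two holds, with the methoxy member the lower in electronic energy as in free energy.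

How often such an estimate holds was counted on some computed cases of the class; for further cases it may hold less often.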